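We begin with what the forecaster can see, the step as drawn: `[C@@H]1(O)[C@@H](NC([C@H](C(C)C)[N:8](CCC[CH2:4][Br:9])CCC2OCC(C)(C)CO2)=O)[C@@H](O[C@H](CO)[C@H]1O)O>>O1CC(COC1CC[N+:8]1([C@H](C(N[C@H]2[C@@H](O[C@H](CO)[C@H]([C@@H]2O)O)O)=O)C(C)C)[CH2:4]CCC1)(C)C.[Br-:9]`. It also sees the bonds that change, the level and the medium; it sees no number of the calculation.

Let us read the drawing together. N8 carries three carbon substituents, and C4, the terminal carbon of a four-carbon chain on N8, carries Br9. The product has a five-membered ring around a positively charged nitrogen, and bromide stands apart as an anion. N8-C4 forms and C4-Br9 breaks. What happens here is a ring closure in which an amine drives out bromide from its own chain.

Now we follow the forecaster's reasoning. The forecaster reasoned that a neutral molecule would become an ion pair, and that nothing in the gas phase would ease the developing charges. That should be the main cost. Closing a five-membered ring should be cheap in entropy, with only a few rotors frozen. Bromide should be a good leaving group, and the amine should be fairly electron-rich. The amide hydrogen and the sugar hydroxyl groups might fold toward the departing bromide and ease its growing negative charge. Against this, the forecaster argued that the branched carbon on the nitrogen would hamper the nucleophile and withdraw some electron density. The short tether should bend the angle of attack, and folding the groups into place should cost some entropy. The forecaster concluded that these effects would partly offset one another in its barrier. For the geometry it expected the carbon-bromine bond to be stretched well beyond its normal length, and it expected the new bond to be not far beyond its final length.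

Now we turn to the calculation. Energies and structures were obtained with a neural network potential named OrbMol v2. For everything on our board, gas-phase free energy (298 K, 1 atm, Grimme's treatment of low modes) is meant, measured from the starting minimum.

How high does the saddle point stand? The computation returns a 24.8 kcal/mol barrier. The blind forecast of 21.0 kcal/mol for the barrier was 3.8 kcal/mol too low. For the step as a whole we write down a reaction energy that comes to -7.2 kcal/mol between the path's two minima, with the products still together as an ion pair. The path was traced from one starting conformer.

Next we look at the two bonds. For these, GFN2-xTB gave the Wiberg bond orders. We find an N8-C4 bond order of 0.36 at the saddle and a C4-Br9 bond order of 0.52.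

Then come the lengths, and we take the new bond with N8-C4 of length 2.01 Å in the transition structure. The forecast of 2.08 Å for N8-C4 ended up 0.07 Å too long. On the bromine side our board carries C4-Br9 of length 1.95 Å at the path's start and C4-Br9 at 2.53 Å at the saddle. The guess of 2.55 Å for C4-Br9 lay 0.02 Å too long. The potential aims to copy ωB97M-V with def2-TZVPD.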